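`COC(=O)c1ccc(/[CH:7]=[CH:9]/[CH2:2][B:3](Cl)Cl)cc1>>COC(=O)c1ccc([C@H:7]([CH:9]=[CH2:2])[B:3](Cl)Cl)cc1`

`C[Si](C)(C)/[CH:7]=[CH:9]/[CH2:2][B:3](Cl)Cl>>C[Si](C)(C)[C@H:7]([CH:9]=[CH2:2])[B:3](Cl)Cl`

The pair shown is made of two reactions of a single class: from left to right as drawn, a 1,3-borotropic shift of an allylboron compound each time.

One group separates the two structures: on C7 the 4-(methoxycarbonyl)phenyl member carries a benzene ring with a methyl ester, and the trimethylsilyl member carries a silicon atom with three methyl groups. On the left-hand side of each reaction, C2 is a methylene carbon bonded to B3, which also bears two chlorine atoms; C2 is joined by a single bond to C9, and C9 by a double bond to C7, which holds one hydrogen and the varied group. On the right-hand side stands an isomer of that compound. In both members, the B3-C7 bond forms and the B3-C2 bond breaks. C2-C9 rises to a double bond and C9-C7 drops to a single bond. C2 is now the terminal methylene of a vinyl group, and C7 is a stereocentre, bonded to B3, C9, hydrogen and the varied group. The varied group sits on an atom whose bonds change, on each side: on the left-hand side C7 stands two carbons along the chain from C2, which bears B3, and on the right-hand side C7 bears B3 directly. In the trimethylsilyl member, silicon is the atom bonded to C7. In the 4-(methoxycarbonyl)phenyl member, a ring carbon is bonded to C7, and the ester group stands at the para position of that ring.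

The structures of reactants and products were optimised once, at B3LYP-D3(BJ)/def2-SVP, and both levels use them; a difference of 1.0 kcal/mol or less is too close to call; above that, the lower reaction energy is the more negative or less positive one; the four reaction energies are electronic energies, computed for the gas phase; either member's reaction energy is a difference between the reactant and the product, each at its lowest located minimum: right-hand side less left-hand side.

The 4-(methoxycarbonyl)phenyl member's reaction energy at B3LYP/def2-SVP amounts to 8.6 kcal/mol, the trimethylsilyl member's to -1.5 kcal/mol; the trimethylsilyl member's reaction energy is the lower of the two, by 10.1 kcal/mol.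

The reaction energies at B3LYP-D3(BJ)/def2-SVP are 6.2 kcal/mol (the 4-(methoxycarbonyl)phenyl member) and -5.6 kcal/mol (the trimethylsilyl member): the trimethylsilyl member is lower in reaction energy by 11.8 kcal/mol.

The difference, the trimethylsilyl member's reaction energy less the 4-(methoxycarbonyl)phenyl member's, is itself a reaction energy: that of a formal exchange, the trimethylsilyl member's reaction run forwards and the 4-(methoxycarbonyl)phenyl member's run backwards.

Putting B3LYP-D3(BJ)/def2-SVP in place of B3LYP/def2-SVP shifts the 4-(methoxycarbonyl)phenyl member's reaction energy by -2.4 kcal/mol and the trimethylsilyl member's by -4.1 kcal/mol; the difference was -10.1 kcal/mol and becomes -11.8 kcal/mol: a change of 1.7 kcal/mol.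

For this class the count runs over 89 pairs, which draw on 90 reactions: by size, reaction energies shift by 2.2 kcal/mol in the median and differences change by 1.5 kcal/mol; eight in ten differences change by no more than 2.3 kcal/mol; ranking is possible at B3LYP/def2-SVP for 69 pairs: at B3LYP-D3(BJ)/def2-SVP the ranking comes out the same in 67, opposite in none, too close to call in 2; that count includes this pair.

In the case of one more pair from this class, estimate the difference at B3LYP-D3(BJ)/def2-SVP by the one at B3LYP/def2-SVP; eight times out of ten the two lie within 2.3 kcal/mol; the lower member stays the lower in 67 of 69 pairs that can be ranked; the 1.5 kcal/mol of a difference compares with 2.2 kcal/mol for a reaction energy on its own: larger, though not double; whether either level is right in itself, these counts do not say.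

This pair's own difference changes by 1.7 kcal/mol between the two settings, within the rule's 2.3 kcal/mol; at B3LYP/def2-SVP as at B3LYP-D3(BJ)/def2-SVP, the lower reaction energy belongs to the trimethylsilyl member.

How often such an estimate holds was counted on some computed cases of the class; for further cases it may hold less often.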